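Two bonds have to break in `O=[N+]([O-])[C:10]1=[C:5](C(F)(F)F)[O:4][C:1](=[O:8])[C:9]1=[O:2]>>[O+:8]#[C-:1].O=[N+]([O-])[C:10]([C:5](C(F)(F)F)=[O:4])=[C:9]=[O:2]`: O4-C1 and C1-C9. No new bond forms; every other change is a change of order along bonds that stay.

Start with the ring as drawn. It is a five-membered ring of C1, O4, C5, C10 and C9. C1 is a carbonyl carbon bearing O8, and its neighbour C9 is another carbonyl carbon, bearing O2. O4 is the ring oxygen, joining C1 to C5. C5 carries the trifluoromethyl group, C10 carries the nitro group, and C5 and C10 share the one double bond inside the ring.

C1 is tied into the ring by exactly two bonds, O4-C1 and C1-C9, and those are the two that break. Cut both and C1 leaves with O8 as carbon monoxide, `[C-:1]#[O+:8]`, while C1-O8 rises to a triple bond. One molecule goes in, two come out, and the ring is gone.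

Now walk along the open chain that remains. With its link to C1 gone, O4 stays on C5 alone, and O4-C5 rises to a double bond, so C5 becomes a ketone carbon holding the trifluoromethyl group. C10-C5 drops to a single bond. C9 also has its link to C1 gone, and C9-C10 rises to a double bond. C9-O2 is drawn double on both sides, so C9 ends up between two double bonds. The fragment `[O:2]=[C:9]=[C:10]([C:5](=[O:4])C(F)(F)F)[N+](=O)[O-]` is therefore a ketene, with the nitro group and the trifluoroacetyl group both on C10. The bonds to the trifluoromethyl group and within the nitro group are drawn the same on both sides.

How high is the saddle point between `O=C1OC(C(F)(F)F)=C([N+](=O)[O-])C1=O` and these two fragments?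

Each number in a solvent rests on single points at the gas-phase geometries, in electronic energy at B3LYP-D3(BJ)/def2-SVP, and is set against the gas phase; the barrier is counted from the minimum at the reactant end of the path; up to 0.5 kcal/mol counts as about the same.

The calculation finds a barrier of 22.5 kcal/mol in the gas phase for this step.

The conductor-like model raises the barrier by 1.8 kcal/mol in acetonitrile and raises it by 1.0 kcal/mol in toluene.

SMD raises the barrier by 3.0 kcal/mol in acetonitrile and raises it by 1.8 kcal/mol in toluene.

The two continuum models part most for acetonitrile: SMD gives a barrier 1.2 kcal/mol higher than the conductor-like model.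

The charges are IAO charges.

As drawn, the labelled atoms are C1, O4, C5, C10, C9, O8 and O2, the whole ring with its two carbonyl oxygens, and at them O4-C1 and C1-C9 break, O4-C5 and C9-C10 rise to double bonds, C10-C5 drops to a single bond and C1-O8 rises to a triple bond.

At the transition state the labelled atoms bear about as much charge, signs aside, as at the reactant end of the path.

Take 100 steps computed alike whose labelled atoms bear about as much charge, signs aside, at the transition state: acetonitrile in the conductor-like model lowers the barrier in 48 of them, leaves it about the same in 35 and raises it in 17; this step is among the 17 with the higher barrier; in SMD acetonitrile raises this step's barrier.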